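Begin at the reactant end of the path, before any bond has started to change. What do you have in front of you? You have one molecule going to one product, and the step as drawn is `CO[C:3]1=[N:8][C@@H:9](c2ccccc2Cl)[CH2:5]1>>CO[C:3](/[N:8]=[CH:9]/c1ccccc1Cl)=[CH2:5]`. As drawn, from left to right, this step is a four-electron ring opening of a 1-azetine.

Take the reactant, `CO[C:3]1=[N:8][C@@H:9](c2ccccc2Cl)[CH2:5]1`, and walk round it with me. It is a four-membered ring of three carbons and one nitrogen. C3 carries a methoxy group and is joined to N8 by a double bond. N8 has no substituent and is joined to C9 by a single bond. C9 carries one hydrogen and an aryl ring, a phenyl group with a chlorine on the ring carbon next to the point of attachment, and as drawn C9 is a stereocentre. C5 is a methylene group, bound by single bonds to C9 and to C3.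

Now go to the other end. What is `[CH2:5]=[C:3](/[N:8]=[CH:9]/c1ccccc1Cl)OC`? It is an open chain, and its backbone runs C5, C3, N8, C9. C5 is now a methylene end, doubly bound to C3. C3 is singly bound to N8, and N8 is doubly bound to C9. The chain therefore holds two double bonds with the single bond between them, and C9 has lost its stereocentre. The product is drawn with C3 and the aryl ring trans across the new double bond.

Which bonds have to change to get from one drawing to the other? Start with the ring. C5-C9 breaks, and it is the one bond that breaks. No bond forms between atoms that start apart. What about the three bonds that remain in the backbone? C5-C3 rises to a double bond. N8-C9 rises to a double bond. C3-N8 drops to a single bond.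

And what stays as it was? The methoxy group sits on C3 at both ends of the path, the aryl ring with its chlorine sits on C9 at both ends, and C5 keeps its two hydrogens.

Energies are electronic, at B3LYP-D3(BJ)/def2-SVP in the gas phase, counted from the minimum at the reactant end of the path; how far a bond has come means the share made of its change in Wiberg bond order between the path's two ends. This step's barrier is 30.4 kcal/mol and its reaction energy +0.7 kcal/mol. The saddle point in numbers: C5-C9 2.17 Å (bond order 0.53). At the saddle point the breaking bond has come 49% of its way; its class, 284 steps computed alike, has a median of 46%, with eight of ten from 44% to 50%: this step lies at the upper edge of that span, within a point of its end. Up to a reaction energy of -6.2 kcal/mol, their median, these steps make up the more downhill half, with saddle points at a median of 45%; the other half at 47%: in this class the bonds have come less far at the saddle points of the more downhill steps; this step is of the less downhill half. Three classes computed alike, in the order of their median reaction energies, each with that median and with the median of how far the bonds have come at its saddle points: 120 steps of the kind an epoxidation of an alkene by a peracid (the Prilezhaev reaction): -52.6 kcal/mol, 28%; 120 steps of the kind a propargyl Claisen-type [3,3]-sigmatropic rearrangement to an allene: -24.9 kcal/mol, 38%; this step's own class, 284 steps: -6.2 kcal/mol, 46%. A next step of this step's class has 4 points to allow for around the class's median: eight of ten or more of its steps keep within that; less far the more downhill that next step is.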